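How high is the barrier for this step, and how far does that number depend on the level of theory?

Let us start with the drawing, because everything else hangs on it: `CC(=O)[CH:5]=[N+:6]=[N-:4].C[C:3](C)=[CH:7]C1CC1>>CC(=O)[C@H:5]1[N:6]=[N:4][C:3](C)(C)[C@@H:7]1C1CC1`. On the left, C5 carries one hydrogen and an acetyl group, and it is bonded to N6, which is bonded in turn to the end nitrogen N4. N6 has a formal positive charge and N4 a formal negative charge. In the other molecule, C3 and C7 share the double bond. C3 carries two methyl groups, while C7 carries one hydrogen and a cyclopropyl ring.

Now compare the two sides. Two new bonds form, C5-C7 and N4-C3. C5-N6 drops to a single bond, and C7-C3 drops to a single bond. The product has a five-membered ring made of C5, N6, N4, C3 and C7.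

The step drawn here, read from left to right, is a 1,3-dipolar cycloaddition of a diazo compound to an alkene.

The saddle point and the minima on both sides were optimised at B3LYP-D3(BJ)/def2-SVP. At the saddle point the reacting atoms form a ring of five atoms, and the carbonyl group on C5 is s-trans. Every other level is a single point on those geometries.

That leaves some open questions. How high is the barrier at the geometry's own level? What does the dispersion term contribute? What happens when the basis set changes, and what happens when another functional takes over?

We need a convention for the energies before any number: the level is B3LYP-D3(BJ)/def2-SVP in the gas phase, the energies are given in electronic energy and a barrier is counted from the separated molecules, unless something else is named. The starting value is a barrier that comes to 15.6 kcal/mol in electronic energy above the separated molecules at B3LYP-D3(BJ)/def2-SVP in the gas phase. The step as a whole comes with a -27.7 kcal/mol reaction energy in electronic energy between the separate, relaxed molecules of the two sides at B3LYP-D3(BJ)/def2-SVP in the gas phase.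

Next, remove the dispersion term from the energy. The calculation now has a barrier that comes to 26.2 kcal/mol in electronic energy above the separated molecules at B3LYP/def2-SVP//B3LYP-D3(BJ)/def2-SVP in the gas phase. Beside it stands a -18.2 kcal/mol reaction energy in electronic energy between the separate, relaxed molecules of the two sides at B3LYP/def2-SVP//B3LYP-D3(BJ)/def2-SVP in the gas phase. At B3LYP-D3(BJ)/def2-SVP, in electronic energy, the D3(BJ) dispersion term lowers the barrier, counted from the separated molecules, by 10.6 kcal/mol.

Now put the dispersion term back and change the basis set. This single point yields a barrier that comes to 19.5 kcal/mol in electronic energy above the separated molecules at B3LYP-D3(BJ)/def2-TZVP//B3LYP-D3(BJ)/def2-SVP in the gas phase. For the whole step it gives a -21.6 kcal/mol reaction energy in electronic energy between the separate, relaxed molecules of the two sides at B3LYP-D3(BJ)/def2-TZVP//B3LYP-D3(BJ)/def2-SVP in the gas phase. Going from B3LYP-D3(BJ)/def2-SVP to B3LYP-D3(BJ)/def2-TZVP//B3LYP-D3(BJ)/def2-SVP, in electronic energy in the gas phase, raises the barrier, counted from the separated molecules, by 3.9 kcal/mol.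

Last comes a change of functional, on the basis set of the geometry's own level. Here we find a barrier that comes to 15.3 kcal/mol in electronic energy above the separated molecules at PBE0-D3(BJ)/def2-SVP//B3LYP-D3(BJ)/def2-SVP in the gas phase. The step as a whole comes with a -35.6 kcal/mol reaction energy in electronic energy between the separate, relaxed molecules of the two sides at PBE0-D3(BJ)/def2-SVP//B3LYP-D3(BJ)/def2-SVP in the gas phase. Going from B3LYP-D3(BJ)/def2-SVP to PBE0-D3(BJ)/def2-SVP//B3LYP-D3(BJ)/def2-SVP, in electronic energy in the gas phase, moves the barrier, counted from the separated molecules, by 0.3 kcal/mol: the two values count as about the same. Outside that comparison, ωB97M-V/def2-TZVP, which benchmarks usually find more accurate, gives this step a barrier of 20.3 kcal/mol and a reaction energy of -34.6 kcal/mol on the same geometries.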